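We write the step on the board and read it slowly: `COC(=O)[c:5]1[n:7][n:10][cH:11][n:2][n:8]1.CC[C:6]#[C:3]C>>CC[C:6]1=[C:3](C)[C@@:5]2(C(=O)OC)[N:7]=[N:10][C@@H:11]1[N:2]=[N:8]2`.

The forecaster thought of the ring on the left as strongly electron-poor, and it reasoned that the ester group on C5 should lower the empty orbital further. The step drawn here, read from left to right, is a Diels-Alder reaction of an azine with an alkyne. Partner A is `COC(=O)[c:5]1[n:7][n:10][cH:11][n:2][n:8]1`, which bears N2, C5, N7, N8, N10 and C11, and partner B is `C[C:3]#[C:6]CC`, which bears C3 and C6.

Let us read the drawing before we go on. Partner A is a six-membered ring of four nitrogens and two carbons. C5 carries the ester group and C11 carries a hydrogen. Partner B is an open-chain alkyne, with a methyl group on C3 and an ethyl group on C6. Two bonds form, C5-C3 and C11-C6. C3-C6 drops to a double bond. In the ring, C5-N7, C5-N8, N2-C11 and N10-C11 drop to single bonds, while N7-N10 and N8-N2 rise to double bonds. The product drawn has C5 and C11 joined by three bridges, N7-N10, N8-N2 and C3-C6.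

Back to the forecaster's reasoning, which we want complete before we open the calculation. The forecaster reasoned that a dialkyl alkyne with no donor group would supply electrons only moderately. It reasoned that the loss of the alkyne's linearity and the pyramidalization of C5 and C11 would add to the cost. From that balance it guessed one figure for the barrier above the complex of the two partners. The forecaster expected the two new bonds to make unequal progress. The forecaster argued that the ester group on C5 and the methyl group on C3 would hold the C5-C3 contact back. It expected C11-C6 to be the shorter bond at the saddle point, and it guessed a length for each. The forecaster concluded that the electron-poor ring and the two strong carbon-carbon bonds of the product should place the transition state in the middle of the path.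

Those guesses stay on the board, and now we open the calculation and take the questions one at a time. We start with the orbitals of the two separate molecules. The calculation places the HOMO of partner B at -6.7 eV at B3LYP-D3(BJ)/def2-SVP and the LUMO of partner A at -3.3 eV at B3LYP-D3(BJ)/def2-SVP. The gap from the HOMO of partner B to the LUMO of partner A at B3LYP-D3(BJ)/def2-SVP, 3.4 eV, is smaller than the gap from the HOMO of partner A to the LUMO of partner B at B3LYP-D3(BJ)/def2-SVP, 8.1 eV.

Next we look at the geometry of the saddle point, one new bond at a time. The optimised structure has C5-C3 measuring 2.36 Å at the transition state. The forecast of 2.28 Å for C5-C3 came out 0.08 Å too short, which counts as a hit. On the other side of the ring we find C11-C6 measuring 2.09 Å. The forecast of 2.18 Å for C11-C6 came out 0.09 Å too long, which counts as a hit. C11-C6 at the transition state, 2.09 Å, is shorter than C5-C3, 2.36 Å. The finished bonds give us the scale, with C5-C3 measuring 1.52 Å at the product end of the path and C11-C6 measuring 1.51 Å.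

What does it cost to reach that saddle point? Here the level is ωB97M-V/def2-TZVP//B3LYP-D3(BJ)/def2-SVP in the gas phase, energies are told in electronic energy and a barrier is measured from the complex of the two partners, save where something else is named. We ask what each partner pays to take up its shape there. The electronic distortion energy of partner A at B3LYP-D3(BJ)/def2-SVP in the gas phase, 17.9 kcal/mol, is larger than that of partner B, 13.8 kcal/mol. Against that bill stands an electronic interaction energy of -22.3 kcal/mol between the two distorted partners at the transition state at B3LYP-D3(BJ)/def2-SVP in the gas phase. The 17.9 kcal/mol of electronic energy to distort partner A, the 13.8 kcal/mol of electronic energy to distort partner B and the electronic interaction energy of -22.3 kcal/mol between them add up to the barrier of 9.4 kcal/mol in electronic energy above the separated molecules at B3LYP-D3(BJ)/def2-SVP in the gas phase. Now we come to the number we wrote the question for: the calculation arrives at a 23.0 kcal/mol barrier above the complex of the two partners, in electronic energy at ωB97M-V/def2-TZVP//B3LYP-D3(BJ)/def2-SVP in the gas phase. The blind forecast of 20.0 kcal/mol for the barrier in electronic energy above the complex of the two partners at ωB97M-V/def2-TZVP//B3LYP-D3(BJ)/def2-SVP in the gas phase came out 3.0 kcal/mol too low. Across the whole step we then have a -29.3 kcal/mol reaction energy between the minima at the two ends of the path, in electronic energy at ωB97M-V/def2-TZVP//B3LYP-D3(BJ)/def2-SVP in the gas phase.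

That leaves the look of the transition state, and we go through the bonds again, this time by their orders. Along the path the bonds change in one stage. The charges are IAO charges and the bond orders are of Wiberg's kind, in the IAO basis, at B3LYP-D3(BJ)/def2-SVP. For the two new bonds, the bond order of C5-C3 at the transition state, 0.25, is smaller than that of C11-C6, 0.36. The alkyne carbons show C3-C6 with a bond order of 2.40 at the transition state. Around the ring we read N8-N2 with a bond order of 1.60 and N7-N10 with a bond order of 1.59, and beside them C5-N8 with a bond order of 1.26 and C5-N7 with a bond order of 1.26, then N2-C11 with a bond order of 1.23 and N10-C11 with a bond order of 1.24. We put the new bonds on a common scale of progress. C5-C3 has covered 25% of the way to its product bond order, and C11-C6 has covered 36% of the way to its product bond order. The two forming bonds have made 30% of their change in bond order on average. The blind forecast that the transition state would be central does not hold: this is an early transition state.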